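`Cl[C:3]#[N+:5][O-:8].COC(=O)[C:6](Cl)=[CH2:9]`

Student: How far does the barrier of this cycloaddition differ from one level of theory to another?

Begin with the ring of atoms in which the bonds change. At the saddle point the reacting atoms C3, N5, O8, C6 and C9 form a ring of five atoms, with the ester carbonyl group s-cis to the C6-C9 double bond. Three of them come from `Cl[C:3]#[N+:5][O-:8]`: the carbon C3, which bears a chlorine, the positively charged nitrogen N5 and the negatively charged oxygen O8. The other two come from `COC(=O)[C:6](Cl)=[CH2:9]`: C6, which bears a chlorine and the ester group, and the methylene end C9. The whole step is `Cl[C:3]#[N+:5][O-:8].COC(=O)[C:6](Cl)=[CH2:9]>>COC(=O)[C@:6]1(Cl)[O:8][N:5]=[C:3](Cl)[CH2:9]1`.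

Read the bonds off the drawings. C3-C9 forms and O8-C6 forms, and that closes the ring of the product `COC(=O)[C@@:6]1(Cl)[CH2:9][C:3](Cl)=[N:5][O:8]1`. The triple bond C3-N5 is drawn as a double bond in the product. C9-C6 drops to a single bond. The oxygen thus ends on the carbon that holds both the chlorine and the ester group, and the methylene end is joined to C3.

Now to your question. The saddle point and the minima on both sides were optimised at B3LYP-D3(BJ)/def2-SVP in the gas phase; every other level is a single point on those same structures. First the convention: energies are given in electronic energy at B3LYP-D3(BJ)/def2-SVP in the gas phase, unless something else is named, and a barrier is counted from the separated molecules. How high is the climb at the geometry's own level, and what does the step give back? The optimised structures yield a barrier in electronic energy above the separated molecules at B3LYP-D3(BJ)/def2-SVP in the gas phase that comes to 1.8 kcal/mol. For the whole step there is a reaction energy in electronic energy between the separate, relaxed molecules of the two sides at B3LYP-D3(BJ)/def2-SVP in the gas phase that comes to -52.4 kcal/mol.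

What does the other basis set give with the same functional name in front? Here the calculation finds a barrier in electronic energy above the separated molecules at B3LYP-D3(BJ)/6-31G(d)//B3LYP-D3(BJ)/def2-SVP in the gas phase that comes to 0.3 kcal/mol. Against the geometry's own level, in electronic energy in the gas phase, the change from B3LYP-D3(BJ)/def2-SVP to B3LYP-D3(BJ)/6-31G(d)//B3LYP-D3(BJ)/def2-SVP lowers the barrier, counted from the separated molecules, by 1.5 kcal/mol. The reaction energy at this level appears as a reaction energy in electronic energy between the separate, relaxed molecules of the two sides at B3LYP-D3(BJ)/6-31G(d)//B3LYP-D3(BJ)/def2-SVP in the gas phase that comes to -57.8 kcal/mol.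

Next come the two levels of the other name, one basis set after the other. With the former we have a barrier in electronic energy above the separated molecules at ωB97X-D/6-311+G(d,p)//B3LYP-D3(BJ)/def2-SVP in the gas phase that comes to 6.9 kcal/mol. As for the shift, in electronic energy in the gas phase, the change from B3LYP-D3(BJ)/def2-SVP to ωB97X-D/6-311+G(d,p)//B3LYP-D3(BJ)/def2-SVP raises the barrier, counted from the separated molecules, by 5.1 kcal/mol. Beside it stands a reaction energy in electronic energy between the separate, relaxed molecules of the two sides at ωB97X-D/6-311+G(d,p)//B3LYP-D3(BJ)/def2-SVP in the gas phase that comes to -57.9 kcal/mol.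

And the remaining level? For the step as a whole it has a reaction energy in electronic energy between the separate, relaxed molecules of the two sides at ωB97X-D/def2-TZVP//B3LYP-D3(BJ)/def2-SVP in the gas phase that comes to -54.4 kcal/mol. For the climb it has a barrier in electronic energy above the separated molecules at ωB97X-D/def2-TZVP//B3LYP-D3(BJ)/def2-SVP in the gas phase that comes to 9.3 kcal/mol. Set against the level of the geometry, in electronic energy in the gas phase, the change from B3LYP-D3(BJ)/def2-SVP to ωB97X-D/def2-TZVP//B3LYP-D3(BJ)/def2-SVP raises the barrier, counted from the separated molecules, by 7.5 kcal/mol.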